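`C[C:7]1=[C:3](c2cccnc2)[CH2:1][C:4](=O)[O:6][CH2:5]1`

Look at the ring as drawn: it has six atoms and holds an ester group. C3 carries a pyridine ring, C7 carries a methyl group, and these two carbons share the ring double bond. C1 is a methylene that links C3 to the carbonyl carbon C4. C5 is a second methylene that links C7 to the ring oxygen O6. What happens to this ring? Here is the step as drawn: `C[C:7]1=[C:3](c2cccnc2)[CH2:1][C:4](=O)[O:6][CH2:5]1>>C[C:7]([C:3](c1cccnc1)=[CH2:1])=[CH2:5].O=[C:4]=[O:6]`.

As drawn, from left to right, this step is a retro-hetero-Diels-Alder loss of carbon dioxide from a 3,6-dihydro-2-pyranone to a diene. Which bonds change? C1-C4 breaks, and C5-O6 breaks. C1-C3 rises to a double bond. C7-C5 rises to a double bond. O6-C4 rises to a double bond. C3-C7 drops to a single bond.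

How high should this climb be? From the structures one would expect it to be expensive, even with carbon dioxide as a stable partner. The forecaster reasoned that the new double bonds would only partly pay for the breaking bonds at the transition state. It expected the ring oxygen to give up its conjugation with the carbonyl group. The forecaster thought that the pyridine ring and the methyl group should help a little.

And the energy of the products? The forecaster argued that the bonds lost and gained should roughly cancel. It thought that carbon dioxide and the conjugated diene should pull the product side down, while the lost ester conjugation should pull it up. It expected the product side to end above the reactant in electronic energy.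

Now you can turn to the calculation. Note the convention first: what follows is electronic energy at ωB97M-V/def2-TZVP on geometries from B3LYP-D3(BJ)/def2-SVP in the gas phase wherever nothing else is named, with each barrier counted from the reactant at its lowest located minimum. The saddle point stands at a 44.2 kcal/mol barrier in electronic energy above the reactant at its lowest located minimum at ωB97M-V/def2-TZVP//B3LYP-D3(BJ)/def2-SVP in the gas phase. On the height of that saddle point, the blind forecast of 44.0 kcal/mol for the barrier in electronic energy above the reactant at its lowest located minimum at ωB97M-V/def2-TZVP//B3LYP-D3(BJ)/def2-SVP in the gas phase lies 0.2 kcal/mol under the calculated value and counts as a hit.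

What is zero-point energy? It is the vibrational energy that a molecule keeps even in its lowest state. With that term included, the step has a 41.9 kcal/mol barrier in electronic energy with zero-point energy above the reactant at its lowest located minimum at ωB97M-V/def2-TZVP//B3LYP-D3(BJ)/def2-SVP in the gas phase. Enthalpy comes next, and you find a 41.9 kcal/mol barrier in enthalpy above the reactant at its lowest located minimum at ωB97M-V/def2-TZVP//B3LYP-D3(BJ)/def2-SVP in the gas phase. Then comes free energy, where the step has a 42.3 kcal/mol barrier in free energy (harmonic, 1 atm) above the reactant at its lowest located minimum at ωB97M-V/def2-TZVP//B3LYP-D3(BJ)/def2-SVP in the gas phase. And the low modes? Their treatment brings a 42.0 kcal/mol barrier in free energy (low modes after Grimme, 1 atm) above the reactant at its lowest located minimum at ωB97M-V/def2-TZVP//B3LYP-D3(BJ)/def2-SVP in the gas phase. What about the standard state? The harmonic route now gives a 42.3 kcal/mol barrier in free energy (harmonic, 1 M) above the reactant at its lowest located minimum at ωB97M-V/def2-TZVP//B3LYP-D3(BJ)/def2-SVP in the gas phase. The route with treated low modes arrives at a 42.0 kcal/mol barrier in free energy (low modes after Grimme, 1 M) above the reactant at its lowest located minimum at ωB97M-V/def2-TZVP//B3LYP-D3(BJ)/def2-SVP in the gas phase.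

Where does the step lead? The path shows a reaction energy in electronic energy between the minima at the two ends of the path at B3LYP-D3(BJ)/def2-SVP in the gas phase that comes to -0.1 kcal/mol. The calculation also reports a reaction energy in electronic energy between the minima at the two ends of the path at ωB97M-V/def2-TZVP//B3LYP-D3(BJ)/def2-SVP in the gas phase that comes to 0.4 kcal/mol. The step comes with a reaction energy in electronic energy between the separate, relaxed molecules of the two sides at ωB97M-V/def2-TZVP//B3LYP-D3(BJ)/def2-SVP in the gas phase that comes to 2.8 kcal/mol. The blind forecast of 6.0 kcal/mol for the reaction energy in electronic energy between the separate, relaxed molecules of the two sides at ωB97M-V/def2-TZVP//B3LYP-D3(BJ)/def2-SVP in the gas phase lies 3.2 kcal/mol over the calculated value.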